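Before any energy is quoted, what do the drawn structures alone say? The reactant `CCO/[CH:7]=[CH:1]/[CH2:4][O:5][C:2](N(C)C)=[CH2:3]` carries an ethoxy group on C7, which is double-bonded to C1. C1 is joined to the methylene C4, and C4 hangs on O5. O5 is bound to C2, which bears a dimethylamino group and a double bond to the terminal methylene C3. The product `CCO[C@H:7]([CH2:3][C:2](N(C)C)=[O:5])[CH:1]=[CH2:4]` has C7 as a stereocentre that still holds the ethoxy group.

Which bonds must change to get from one drawing to the other? C3-C7 forms and O5-C4 breaks. C2-O5 rises to a double bond, turning the carbon that bears the dimethylamino group into an amide carbonyl, and C4-C1 rises to a double bond, leaving a vinyl group on C7. C3-C2 drops to a single bond, and C1-C7 drops to a single bond. At the saddle point the reacting atoms form a ring of six atoms, in a boat shape.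

A structure is no number yet. At which level was the saddle point located, and from where is the height counted? For everything below, energies are given in electronic energy at B3LYP-D3(BJ)/def2-SVP in the gas phase, unless something else is named, and a barrier is counted from the reactant at its lowest located minimum. How high is the barrier there, and what do the other levels make of the same step? As for that, with the saddle point and the minima on both sides kept as optimised at B3LYP-D3(BJ)/def2-SVP, the barrier in electronic energy above the reactant at its lowest located minimum in the gas phase comes to 20.7 kcal/mol at B3LYP-D3(BJ)/def2-SVP, 24.8 kcal/mol at B3LYP/6-31G(d), 19.5 kcal/mol at B3LYP-D3(BJ)/6-31G(d) and 23.8 kcal/mol at PBE0-D3(BJ)/def2-TZVP.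

What lies on the product side? The geometry's own level puts a -29.6 kcal/mol reaction energy in electronic energy between the separate, relaxed molecules of the two sides at B3LYP-D3(BJ)/def2-SVP in the gas phase. Without the dispersion term and in the other basis set, the step has a -28.7 kcal/mol reaction energy in electronic energy between the separate, relaxed molecules of the two sides at B3LYP/6-31G(d)//B3LYP-D3(BJ)/def2-SVP in the gas phase. With the term restored, the result is a -30.9 kcal/mol reaction energy in electronic energy between the separate, relaxed molecules of the two sides at B3LYP-D3(BJ)/6-31G(d)//B3LYP-D3(BJ)/def2-SVP in the gas phase. The remaining level yields a -29.1 kcal/mol reaction energy in electronic energy between the separate, relaxed molecules of the two sides at PBE0-D3(BJ)/def2-TZVP//B3LYP-D3(BJ)/def2-SVP in the gas phase.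

By how much does each barrier differ from that of the geometry's own level? Taking the levels in the same order, in electronic energy in the gas phase, the change from B3LYP-D3(BJ)/def2-SVP to B3LYP/6-31G(d)//B3LYP-D3(BJ)/def2-SVP raises the barrier, counted from the reactant at its lowest located minimum, by 4.1 kcal/mol. Next, in electronic energy in the gas phase, the change from B3LYP-D3(BJ)/def2-SVP to B3LYP-D3(BJ)/6-31G(d)//B3LYP-D3(BJ)/def2-SVP lowers the barrier, counted from the reactant at its lowest located minimum, by 1.2 kcal/mol. Finally, in electronic energy in the gas phase, the change from B3LYP-D3(BJ)/def2-SVP to PBE0-D3(BJ)/def2-TZVP//B3LYP-D3(BJ)/def2-SVP raises the barrier, counted from the reactant at its lowest located minimum, by 3.1 kcal/mol.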